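`C/[CH:9]=[CH:4]/[CH2:2][SiH2:5]c1ccccc1`

The question is how far along its path the saddle point of this step lies, how that place goes with the reaction energy, and whether the step goes with its class.

In the reactant, Si5 carries a phenyl group and two hydrogens, and its fourth bond runs to C2, a methylene carbon. C2 is joined to C4, which carries one hydrogen, and C4 is double-bonded to C9. C9 carries one hydrogen and a methyl group. That methyl group is the one substituent on the chain C2, C4, C9 apart from the silyl group. The double bond is drawn trans, with the methyl group and C2 on opposite sides of it.

The reaction as drawn is `C/[CH:9]=[CH:4]/[CH2:2][SiH2:5]c1ccccc1>>C[C@H:9]([CH:4]=[CH2:2])[SiH2:5]c1ccccc1`. As drawn, from left to right, this step is a 1,3-silyl shift of an allylsilane.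

Reactant and product hold the same atoms, and no hydrogen changes its place: Si5, C2, C4 and C9 each carry as many hydrogens in the product as in the reactant. The changes lie in the bonds of the chain and in the bonds from silicon to it. The bond Si5-C9 forms. The bond Si5-C2 breaks. C2-C4 rises to a double bond, and C4-C9 drops to a single bond. The phenyl group and the two hydrogens stay on Si5, so the silicon bears the same three groups at both ends of the step.

The new bond to silicon is made at the carbon that bears the methyl group, and the bond that breaks is the one to the methylene carbon. In the product, C9 bears four different groups: the methyl group, a hydrogen, the phenylsilyl group through Si5, and the vinyl group through C4. C9 is therefore a stereocentre, drawn with one configuration, while the reactant has no stereocentre. C2 ends as the methylene end of a terminal double bond, with no substituent on it. The double bond of the reactant has a carbon substituent at each end; that of the product has one at C4 alone.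

Counted from the minimum at the reactant end of the path, the energies are electronic, at B3LYP-D3(BJ)/def2-SVP in the gas phase; how far a bond has come is measured by the share made of its change in Wiberg bond order from end to end of the path. The step has a barrier of 48.2 kcal/mol and a reaction energy of +3.3 kcal/mol. The saddle point has Si5-C9 at 2.30 Å (bond order 0.28) and Si5-C2 at 2.34 Å (bond order 0.26). The 45 steps of its class, computed alike, have a median of 52% for how far the two forming and breaking bonds have come at the saddle point, and eight of ten lie between 50% and 54%; here it is 51% on the mean: this step lies at the lower edge of that span, within a point of its end. Cut in two at their median reaction energy, +4.2 kcal/mol, these steps part so: the less uphill half has its saddle points at a median of 51%, the other half at 53%: in this class the bonds have come less far at the saddle points of the less uphill steps; this step is of the less uphill half. Taken class by class, 116 classes computed alike: the classes' saddle points lie at a median of 27% in the third with the most downhill median reaction energies (-107.7 kcal/mol to -31.9 kcal/mol), 40% in the middle third, 51% in the third at the uphill end (-6.0 kcal/mol to +37.8 kcal/mol); this step's class, at +4.2 kcal/mol, belongs to the last third; for related steps textbooks know this direction, the more downhill the earlier the saddle point, as the Hammond postulate. In 0 of every 100 steps of this step's class the bond that stands in Si5-C9's place is further along at the saddle point than the one in Si5-C2's, in 100 the other way round; in 0 the two are level or no call can be made; in this step Si5-C2 is the further along. Eight of ten or more of the steps of this step's class keep within 2 points of its median; allow for as much on a next step of the class; less far the less uphill that next step is.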